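Take the reaction as drawn and read the groups around its reacting atoms: `O=[C:3]1[C@H:2]2[C@H](Cl)C[C@H:9]([CH:4]=[CH:6]2)[O:1]1>>O=[C:3]=[O:1].Cl[C@@H]1C[CH:9]=[CH:4][CH:6]=[CH:2]1`. The step drawn here, read from left to right, is a retro-Diels-Alder loss of carbon dioxide from the bicyclic adduct of a 2-pyrone and an alkene.

The reactant is a ring of six carbons, and a two-atom bridge of C3 and O1 spans it from C2 to C9. What sits on C3? A carbonyl oxygen, and with O1 it makes an ester group inside the bridge. What do the bridgeheads carry? C2 bears one hydrogen and is bonded to the chlorine-bearing carbon and to C6; C9 bears one hydrogen and is bonded to a methylene carbon and to C4. You see the chlorine, then, on the carbon next to C2, and a carbon-carbon double bond between C4 and C6. Which bonds break? You have two, C2-C3 and C9-O1. The bridge departs as carbon dioxide, where O1-C3 rises to a double bond. In the ring, C2-C6 rises to a double bond, C4-C9 rises to a double bond, and C6-C4 drops to a single bond. The second product is a cyclohexadiene carrying one chlorine.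

All barriers rest on electronic energies from B3LYP-D3(BJ)/def2-SVP; the geometries are those optimised in the gas phase, and a solvent model enters by single-point energies on them; each barrier stands above the reactant at its lowest located minimum. For this step a barrier of 30.8 kcal/mol in the gas phase stands beside one of 29.6 kcal/mol in a conductor-like polarizable continuum model of toluene: the change of medium shifts the barrier by -1.2 kcal/mol. In the class as counted, 400 steps, the shift of the barrier has -0.9 kcal/mol as its median and -1.2 kcal/mol to -0.3 kcal/mol as the span of eight in ten; this step, itself counted, lies at the lower edge of that span. When a further step of the class is taken up, the estimate of the barrier in the conductor-like model of toluene is the value in the gas phase less 0.9 kcal/mol, plus or minus 0.6 kcal/mol, the farthest that the span runs from its median; such a margin leaves the continuum model's own error aside; more than half of the median shift is margin here (0.6 kcal/mol of 0.9 kcal/mol): the direction carries to a further step, the size much less so. On the present step 30.8 kcal/mol less 0.9 kcal/mol comes out at 29.9 kcal/mol; computed in the conductor-like model of toluene, the barrier is 29.6 kcal/mol, and that leaves 0.3 kcal/mol, inside the margin; the barrier in the gas phase, left as it is, lies 1.2 kcal/mol from the value computed in the conductor-like model of toluene.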